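`C[C@@:7]1(CO)[CH:8]=[CH:2][CH2:5]1>>C/[C:7](CO)=[CH:8]/[CH:2]=[CH2:5]`

`C[C@@:7]1(c2cccc([N+](=O)[O-])c2)[CH:8]=[CH:2][CH2:5]1>>C/[C:7](c1cccc([N+](=O)[O-])c1)=[CH:8]/[CH:2]=[CH2:5]`

Read from left to right, both reactions drawn here are of one class: each is an electrocyclic ring opening of a cyclobutene.

Both reactants share one skeleton: a four-membered carbon ring that holds one double bond. The ring runs through C7, C8, C2 and C5, with the double bond between C8 and C2. C5 is a ring methylene, and C7 is a quaternary carbon that bears a methyl group and is a stereocentre in each reactant. The bond changes are common to both reactions. C7-C5 breaks and the ring opens. C8-C2 drops to a single bond. C7-C8 rises to a double bond, and C2-C5 rises to a double bond. The one group that differs stands on C7, an atom of the breaking bond. In the hydroxymethyl member it is a hydroxymethyl group, attached through its carbon. In the 3-nitrophenyl member it is a benzene ring attached directly to C7, with a nitro group at the meta position. Each product is an open-chain conjugated diene running C5, C2, C8, C7, with a terminal methylene at C5 and with the methyl group and the varied group both on C7. The hydroxymethyl member's diene is an alcohol, and the 3-nitrophenyl member's diene carries the nitroarene.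

Gaps of 1.0 kcal/mol or less are left uncalled; all barriers here are electronic energies in the gas phase; for either member a barrier is the height above the reactant at its lowest located minimum; one set of geometries, from B3LYP-D3(BJ)/def2-SVP, serves both levels.

For the hydroxymethyl member the barrier at B3LYP-D3(BJ)/def2-SVP is 33.9 kcal/mol, for the 3-nitrophenyl member it is 32.7 kcal/mol; the 3-nitrophenyl member's is the lower by 1.2 kcal/mol.

The hydroxymethyl member's barrier stands at 37.3 kcal/mol and the 3-nitrophenyl member's at 37.2 kcal/mol at ωB97M-V/def2-TZVP: 0.1 kcal/mol apart, and so too close to call.

The hydroxymethyl member's barrier moves by +3.4 kcal/mol from B3LYP-D3(BJ)/def2-SVP to ωB97M-V/def2-TZVP, the 3-nitrophenyl member's by +4.5 kcal/mol; with its sign, as the 3-nitrophenyl member's barrier less the hydroxymethyl member's, the gap reads -1.2 kcal/mol and then -0.1 kcal/mol: a move of 1.1 kcal/mol.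

With 177 pairs of 120 reactions of this class counted, the median size of a barrier's move is 2.3 kcal/mol, that of a gap's move 0.3 kcal/mol; 1.1 kcal/mol or less is the move of eight gaps in ten; where the gap is called at B3LYP-D3(BJ)/def2-SVP, in 110 pairs, the order holds at ωB97M-V/def2-TZVP in 99, turns in none and is too close to call in 11; this pair is among those counted.

With a further pair of the class in view, the gap at B3LYP-D3(BJ)/def2-SVP carries over to ωB97M-V/def2-TZVP as it is, within 1.1 kcal/mol in eight cases of ten; a barrier by itself moves by 2.3 kcal/mol in the median, at least twice as far as a gap (0.3 kcal/mol); none of these numbers says how accurate either level is.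

With 1.1 kcal/mol, the move of this pair's gap lies within the allowance of 1.1 kcal/mol; the order of the two is called at B3LYP-D3(BJ)/def2-SVP and too close to call at ωB97M-V/def2-TZVP.

How often such an estimate holds was counted on some computed cases of the class; for further cases it may hold less often.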